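Question: how high is the barrier of the ring closure between `C=C/C=[N+](/[CH2-])C` and `C#CC`, and what does that figure depend on?

Read the drawn structures. In `C=C/[CH:3]=[N+:1](\C)[CH2-:5]` the nitrogen N1 carries a formal positive charge and a methyl group. On one side of it stands the methylene carbon C5 with a formal negative charge, on the other side C3, which bears a vinyl group. In `C[C:7]#[CH:2]` the carbon C7 holds a methyl group and C2 holds a hydrogen atom. The new bond C3-C7 forms, and the new bond C5-C2 forms in the same step. The product `C=C[C@H]1C(C)=CCN1C` contains a ring of five atoms.

The forecaster reasoned that the vinyl group would make the charged partner somewhat less reactive. It reasoned that the alkyne, with only a methyl group, would be a poor partner, yet that charged partners of this type should react easily. The forecaster thought that the meeting of the vinyl and methyl groups would add something to the barrier. For the reaction energy, the forecaster argued that exchanging two pi bonds for two sigma bonds and removing the charge separation should release much energy.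

A convention is needed now: unless something else is named, an energy here is an electronic energy at ωB97M-V/def2-TZVP on geometries from B3LYP-D3(BJ)/def2-SVP in the gas phase, and a barrier is counted from the separated molecules. The saddle point then stands at a barrier in electronic energy above the separated molecules at ωB97M-V/def2-TZVP//B3LYP-D3(BJ)/def2-SVP in the gas phase that comes to 1.8 kcal/mol. The blind forecast of 10.0 kcal/mol for the barrier in electronic energy above the separated molecules at ωB97M-V/def2-TZVP//B3LYP-D3(BJ)/def2-SVP in the gas phase came out 8.2 kcal/mol too high. The product side gives a reaction energy of -82.6 kcal/mol in electronic energy between the separate, relaxed molecules of the two sides at ωB97M-V/def2-TZVP//B3LYP-D3(BJ)/def2-SVP in the gas phase. As to that quantity, the blind forecast of -65.0 kcal/mol for the reaction energy in electronic energy between the separate, relaxed molecules of the two sides at ωB97M-V/def2-TZVP//B3LYP-D3(BJ)/def2-SVP in the gas phase came out 17.6 kcal/mol too high.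

Now the kind of energy. Adding the vibrational ground state yields a barrier in electronic energy with zero-point energy above the separated molecules at ωB97M-V/def2-TZVP//B3LYP-D3(BJ)/def2-SVP in the gas phase that comes to 3.3 kcal/mol. The enthalpy of activation is the enthalpy difference between the saddle point and the starting molecules, thermal terms included. Here the calculation finds a barrier in enthalpy above the separated molecules at ωB97M-V/def2-TZVP//B3LYP-D3(BJ)/def2-SVP in the gas phase that comes to 2.7 kcal/mol. The next kind is a barrier in free energy (harmonic, 1 atm) above the separated molecules at ωB97M-V/def2-TZVP//B3LYP-D3(BJ)/def2-SVP in the gas phase that comes to 14.3 kcal/mol. With the other treatment of the low modes one obtains a barrier in free energy (low modes after Grimme, 1 atm) above the separated molecules at ωB97M-V/def2-TZVP//B3LYP-D3(BJ)/def2-SVP in the gas phase that comes to 14.7 kcal/mol. A change of standard state leads to a barrier in free energy (low modes after Grimme, 1 M) above the separated molecules at ωB97M-V/def2-TZVP//B3LYP-D3(BJ)/def2-SVP in the gas phase that comes to 12.8 kcal/mol.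

Next the level of theory: with the saddle point and the minima on both sides kept as optimised at B3LYP-D3(BJ)/def2-SVP, the barrier in electronic energy above the separated molecules in the gas phase comes to -0.5 kcal/mol at B3LYP-D3(BJ)/def2-SVP, 5.7 kcal/mol at B3LYP/6-31G(d), 2.0 kcal/mol at ωB97X-D/6-311+G(d,p), 3.2 kcal/mol at ωB97X-D/def2-TZVP and 1.8 kcal/mol at ωB97M-V/def2-TZVP.

The medium comes at the end. For acetonitrile, going from the gas phase to the SMD (solvation model based on density) continuum model of acetonitrile at B3LYP-D3(BJ)/def2-SVP, in electronic energy, raises the barrier, counted from the separated molecules, by 2.6 kcal/mol. For toluene, going from the gas phase to the SMD (solvation model based on density) continuum model of toluene at B3LYP-D3(BJ)/def2-SVP, in electronic energy, raises the barrier, counted from the separated molecules, by 1.4 kcal/mol.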